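A: The problem as it is set. Take the step `C/[C:2](=[N:6]/N)[CH2:1][C:3]#N>>C[C:2]([N:6](N)[C:3]#N)=[CH2:1]`, a single molecule on each side. How high is the barrier, and which of the two bonds, N6-C3 or C1-C3, has made the greater share of its change at the transition state? The convention for the answer: unless something else is named, an energy here is an electronic energy at B3LYP-D3/TZVP in the gas phase, and a barrier is counted from the reactant as the data set optimised it on its own. Bond orders and charges are ours, at B3LYP-D3(BJ)/def2-SVP on the geometries of the RGD1 data set; the energies are that set's own, at B3LYP-D3/TZVP; the set assigned the saddle point to this reaction with a trained classifier, and it reports no path followed from it at a DFT level.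

B: Read the structures for me.

A: In the reactant the methylene carbon C1 carries the cyano carbon C3 and is bonded to C2, which is doubly bonded to N6. N6 carries an amino group, C2 a methyl group. In the product the cyano group sits on N6. So N6-C3 forms and C1-C3 breaks. C1-C2 rises to a double bond, and C2-N6 drops to a single bond.

B: What shape does that give the transition state?

A: C1, C2, N6 and C3 are the reacting atoms, and they make a ring of four.

B: What would one say about the height from the structures alone?

A: The forecaster reasoned that the cyano carbon could take up electron density from the lone pair on N6 while its old bond loosened. It thought that the amino group would make N6 a readier partner. The forecaster judged that breaking a carbon-carbon single bond within a four-membered arrangement should nevertheless be costly.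

B: And the calculation?

A: For this step it gives a barrier of 66.6 kcal/mol in electronic energy at B3LYP-D3/TZVP in the gas phase (above the reactant as the data set optimised it on its own). On the height: the blind forecast of 44.0 kcal/mol for the barrier in electronic energy at B3LYP-D3/TZVP in the gas phase (above the reactant as the data set optimised it on its own) lies 22.6 kcal/mol under the calculated value.

B: What about the two sides against each other?

A: The calculation gives an 18.2 kcal/mol reaction energy in electronic energy at B3LYP-D3/TZVP in the gas phase (between the molecules of the two sides, each as the data set optimised it on its own). For the way back it gives a reverse barrier in electronic energy at B3LYP-D3/TZVP in the gas phase (above the product as the data set optimised it on its own) that comes to 48.4 kcal/mol.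

B: Now the geometry. Where should C3 sit between its two partners?

A: The forecaster pictured both partial bonds as stretched and fairly even, with C3 bridging C1 and N6. It expected the breaking bond to be slightly the longer of the two.

B: And at the calculated saddle point?

A: The calculated structure has lengths of 1.49 Å for N6-C3 and 1.91 Å for C1-C3 at the transition state. On the forming bond: the forecast of 2.02 Å for N6-C3 is 0.53 Å longer than the calculated value. On the breaking bond: the forecast of 2.12 Å for C1-C3 is 0.21 Å longer than the calculated value.

B: Lengths of unlike bonds are awkward to set against each other. Do we have bond orders?

A: We do, and a word on their kind: the bond orders are of Wiberg's kind, in the IAO basis and the charges are IAO charges, at B3LYP-D3(BJ)/def2-SVP on the data set's geometries. The calculation finds N6-C3 with a bond order of 0.86 at the transition state and C1-C3 with a bond order of 0.51. On the share of change: N6-C3 has made 79% of its change in bond order, and C1-C3 has made 53% of its change in bond order.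

B: That settles the second question?

A: At the transition state, C1-C3 is less advanced than N6-C3. On where the saddle point lies: this is a late transition state.

B: And the two bonds of the backbone?

A: There the calculation gives C1-C2 with a bond order of 1.22 at the transition state and C2-N6 with a bond order of 1.45.

B: Does the methylene end carry charge?

A: The charges come out as -0.41 e on C1, 0.12 e on C3 and 0.01 e on N6.

B: Then write it down.

A: In short: a barrier of 66.6 kcal/mol in electronic energy at B3LYP-D3/TZVP in the gas phase (above the reactant as the data set optimised it on its own); N6-C3 further along than C1-C3 at the transition state.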